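`C=C/[CH:2]=[CH:8]\[CH:5]=[CH:7]/[CH2:1]C(F)(F)F`

Student: How much does the barrier of this hydrogen shift depend on the level of theory?

Tutor: Begin with the bonds. H1-C1 breaks and H1-C2 forms in the same step, which carries H1 from C1, the carbon bearing the trifluoromethyl group, to C2, the carbon bearing the vinyl group. Between those two carbons lie C7, C5 and C8, and the double bonds of the chain change places: C1-C7 rises to a double bond, C5-C8 rises to a double bond, C7-C5 drops to a single bond and C8-C2 drops to a single bond. So the step leads from `C=C/C=C\C=C/CC(F)(F)F` to `C=CC/C=C\C=C\C(F)(F)F`.

The saddle point and the minima on both sides were optimised at B3LYP-D3(BJ)/def2-SVP in the gas phase. Every other level here is a single point on those geometries. That leaves three questions. How high is the barrier at the geometry's own level? What do B3LYP-D3(BJ)/6-31G(d) and B3LYP-D3(BJ)/def2-TZVP make of it? And how large is the shift that each of them brings?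

What follows is electronic energy at B3LYP-D3(BJ)/def2-SVP in the gas phase wherever nothing else is named, with each barrier counted from the reactant at its lowest located minimum. At the geometry's own level, the hydrogen transfer has a barrier in electronic energy above the reactant at its lowest located minimum at B3LYP-D3(BJ)/def2-SVP in the gas phase that comes to 40.3 kcal/mol. The first of the two single points yields a barrier in electronic energy above the reactant at its lowest located minimum at B3LYP-D3(BJ)/6-31G(d)//B3LYP-D3(BJ)/def2-SVP in the gas phase that comes to 41.3 kcal/mol. The second yields a barrier in electronic energy above the reactant at its lowest located minimum at B3LYP-D3(BJ)/def2-TZVP//B3LYP-D3(BJ)/def2-SVP in the gas phase that comes to 42.0 kcal/mol.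

Now the energy between the two ends of the reaction, taken in the same sequence of levels. The calculation arrives at a reaction energy of 7.8 kcal/mol in electronic energy between the separate, relaxed molecules of the two sides at B3LYP-D3(BJ)/def2-SVP in the gas phase. Next in the sequence comes a reaction energy of 7.3 kcal/mol in electronic energy between the separate, relaxed molecules of the two sides at B3LYP-D3(BJ)/6-31G(d)//B3LYP-D3(BJ)/def2-SVP in the gas phase. The sequence closes with a reaction energy of 7.1 kcal/mol in electronic energy between the separate, relaxed molecules of the two sides at B3LYP-D3(BJ)/def2-TZVP//B3LYP-D3(BJ)/def2-SVP in the gas phase.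

Back to your question, then, with each barrier set against the geometry's own level. Take the two single points one at a time, in the order used so far. In electronic energy in the gas phase, the change from B3LYP-D3(BJ)/def2-SVP to B3LYP-D3(BJ)/6-31G(d)//B3LYP-D3(BJ)/def2-SVP moves the barrier, counted from the reactant at its lowest located minimum, by 1.0 kcal/mol, which counts as about the same. For the second single point, in electronic energy in the gas phase, the change from B3LYP-D3(BJ)/def2-SVP to B3LYP-D3(BJ)/def2-TZVP//B3LYP-D3(BJ)/def2-SVP raises the barrier, counted from the reactant at its lowest located minimum, by 1.6 kcal/mol.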